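Notes to self on the amino shift in `[H]/[N:9]=[C:4](/[C:1](O)=[CH:3]\C)[NH:5]C`, going to `C[CH:3]([C:1](O)=[C:4]=[NH:9])[NH:5]C`.

Read the drawing first. C4 is the amidine carbon: it carries the imine nitrogen N9, the methylamino nitrogen N5 and the enol carbon C1. C1 bears the hydroxy group and is double-bonded to C3, which carries a methyl group and a hydrogen. In the product N5 sits on C3, which is now a saturated carbon, and C1, C4 and N9 make up a cumulated unit. As drawn, N5-C3 forms and N5-C4 breaks. C1-C3 drops to a single bond, and C4-C1 rises to a double bond. The reacting atoms N5, C4, C1 and C3 form a ring of four atoms at the transition state.

What would one expect from the structures alone? The forecaster reasoned that a nitrogen bridging the two carbons over C1 in a four-centred arrangement should be costly. It thought that the nitrogen lone pair and the neighbouring enol oxygen would take some of that cost away, and it weighed the two against each other to guess the barrier. The forecaster judged that the step should be uphill, since conjugation would be traded for a cumulene. The forecaster concluded that the transition state should therefore be late. The forecaster argued that N5 would have to be loosened from C4 to be able to reach C3, so the break should run ahead of the new bond. It pictured no intermediate, and its committed guess was that the path would run in one stage.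

Conventions for everything below: unless something else is named, an energy here is an electronic energy at B3LYP-D3(BJ)/def2-SVP in the gas phase, and a barrier is counted from the minimum at the reactant end of the path. Also, bond orders are Wiberg bond orders in the IAO basis.

Now walk the path from the reactant end. The place to look at is the top, with an eye on the two bonds to N5: at 42% of the stretch of the path in which the bonds change the electronic energy at B3LYP-D3(BJ)/def2-SVP in the gas phase is 76.5 kcal/mol above the minimum at the reactant end of the path, with N5-C3 at 1.86 Å (bond order 0.59), N5-C4 at 1.52 Å (0.86). The climb comes out as a barrier of 76.5 kcal/mol in electronic energy above the minimum at the reactant end of the path at B3LYP-D3(BJ)/def2-SVP in the gas phase. A single point on the same geometry has a barrier of 75.1 kcal/mol in electronic energy above the minimum at the reactant end of the path at ωB97M-V/def2-TZVP//B3LYP-D3(BJ)/def2-SVP in the gas phase. On the height, the blind forecast of 45.0 kcal/mol for the barrier in electronic energy above the minimum at the reactant end of the path at B3LYP-D3(BJ)/def2-SVP in the gas phase was 31.5 kcal/mol too low.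

Where does the top lie, judged by the bonds? The blind forecast that the transition state would be late does not hold: judged by how far the bond changes have come, the transition state is central.

Which of the two bonds to N5 moves when? Two markers help here: N5-C3 reaches half of its change at 39% of the stretch of the path in which the bonds change, and N5-C4 reaches half of its change at 66% of that stretch. The sequence: the blind forecast that N5-C4 would change before N5-C3 along the path does not hold: along the path N5-C3 changes before N5-C4.

Does the passage have parts? The forecast that the path would run in one stage does not hold: the path runs in two stages through a single transition state, with no minimum between them.

What remains is the product end of the stretch, where the thing to check is how N5 stands to each carbon: at 100% of the stretch of the path in which the bonds change the electronic energy at B3LYP-D3(BJ)/def2-SVP in the gas phase is 47.0 kcal/mol above the minimum at the reactant end of the path, with N5-C3 at 1.47 Å (bond order 0.98), N5-C4 at 2.29 Å (0.10).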